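How far along its path does the saddle point lie for this step, `O=[S@@:9]1[CH2:6][CH:2]=[CH:4][C@H:1](c2ccccc2Cl)[O:7]1>>O=[S:9]=[O:7].Clc1ccccc1/[CH:1]=[CH:4]/[CH:2]=[CH2:6]`, and how does that stand among steps of its kind?

Begin with the two bonds that have to go: C6-S9 breaks, and C1-O7 breaks. The step drawn here, read from left to right, is a retro-hetero-Diels-Alder loss of sulfur dioxide from a sultine to a diene.

Now let us read the structures slowly, one atom at a time. The reactant `O=[S@@:9]1[CH2:6][CH:2]=[CH:4][C@H:1](c2ccccc2Cl)[O:7]1` holds a ring of six atoms. Walk around it from sulfur and you meet S9, C6, C2, C4, C1 and O7, and O7 is bonded back to S9. S9 therefore carries three oxygen or carbon links in the ring's neighbourhood: C6, O7 and a second oxygen outside the ring, doubly bonded to it as drawn. That outer oxygen stays doubly bonded on both sides of the arrow.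

Next come the carbons. C6 is a methylene end, with two hydrogens, and it stands between S9 and C2. C2 and C4 are the two carbons of the ring's double bond, and each bears one hydrogen. C1 stands between C4 and O7, and it bears one hydrogen and the aryl group. That group is a phenyl ring with a chlorine on the carbon next to its point of attachment, so the chlorine sits close to C1 as drawn. Both S9 and C1 are stereocentres in the drawing.

Now follow the bonds that remain. C2-C4 drops to a single bond. C6-C2 rises to a double bond, and C4-C1 rises to a double bond. On the other side of the ring, O7-S9 rises to a double bond. S9 then holds its two oxygens and nothing else, and that is the sulfur dioxide `O=S=O`. The four carbons C6, C2, C4 and C1 stay linked as a chain, and they make up the diene `[CH2:6]=[CH:2]/[CH:4]=[CH:1]/c1ccccc1Cl`. Its methylene end is C6, and the aryl group stands on C1 at the other end of the chain. As drawn, the aryl group and C2 are trans across C4-C1.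

One molecule goes in and two come out. At the saddle point the reacting atoms form a ring of six atoms, and the shape is endo.

A bond's progress is the share made of its change in Wiberg bond order from end to end of the path; the energies, electronic, in the gas phase, at B3LYP-D3(BJ)/def2-SVP, count from the minimum at the reactant end of the path. 16.7 kcal/mol is the barrier, +4.7 kcal/mol the reaction energy. The saddle point in numbers: C6-S9 2.18 Å (bond order 0.48) and C1-O7 1.96 Å (bond order 0.41). 51%: so far, on the mean, the two breaking bonds have come at the saddle point; over 134 steps of the class, computed alike, the median is 55%, and the middle eight tenths run from 52% to 57%: this step lies at the lower edge of that span, within a point of its end. Of these steps the half with a reaction energy of +6.8 kcal/mol or under has its saddle points at a median of 54%, the other half at 56%: in this class the bonds have come less far at the saddle points of the less uphill steps; this step is of the less uphill half. Three classes computed alike, in the order of their median reaction energies, each with that median and with the median of how far the bonds have come at its saddle points: a 1,3-dipolar cycloaddition of a nitrone to an alkyne, 231 steps: -43.2 kcal/mol, 31%; a six-electron ring closure of a dienylketene to a cyclohexa-2,4-dienone, 138 steps: -29.2 kcal/mol, 27%; this step's class, 134 steps: +6.8 kcal/mol, 55%. Eight of ten or more of the steps of this step's class keep within 3 points of its median; allow for as much on a next step of the class; less far the less uphill that next step is.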